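In `CCOC(=O)/[C:8]([C:9](C)=[O:2])=[C:3](\C)[CH3:5]>>CCOC(=O)/[C:8](=[C:9](\C)[OH:2])[C:3](C)=[CH2:5]`, H5-O2 forms. H5-C5 breaks in the same step. As drawn, from left to right, this step is a [1,5] sigmatropic shift of hydrogen from a methyl group, cis to the carbonyl group, to the oxygen of an enone or enal, giving a dienol. The reactant, `CCOC(=O)[C:8]([C:9](C)=[O:2])=[C:3](C)[CH3:5]`, is an ethyl ester. Its carbon C8 carries the ester group and an acetyl group, and a double bond joins C8 to C3. In the acetyl group, C9 is the carbonyl carbon, double-bonded to O2 and bearing a methyl group. C3 carries two methyl groups; one of them is C5, which holds H5 among its three hydrogens. Neither C8 nor C3 bears a hydrogen, and O2 has none on this side. The product, `[CH2:5]=[C:3](C)/[C:8](C(=O)OCC)=[C:9](/C)[OH:2]`, is a dienol in which O2 is a hydroxyl oxygen on C9 and carries the former H5. C9-O2 drops to a single bond, and C8-C9 rises to a double bond. C3-C8 drops to a single bond, and C5-C3 rises to a double bond. C5 is a methylene end with two hydrogens, and C3 bears this methylene and one methyl group. The two carbon-carbon double bonds of the dienol, C5-C3 and C8-C9, are joined through C3-C8. All energies are electronic energies in the gas phase; each reaction energy is taken between the reactant and the product, each at its lowest located minimum; the geometries come from B3LYP-D3(BJ)/def2-SVP and stay the same at both levels. From M06-2X/def2-TZVP to ωB97M-V/def2-TZVP this step's reaction energy goes from 4.0 kcal/mol to 5.3 kcal/mol: a shift of +1.3 kcal/mol. For this class (153 counted steps), the same change of level shifts the reaction energy by +1.8 kcal/mol in the median, by +1.5 kcal/mol to +2.0 kcal/mol in eight of ten; this step, one of those counted, lies under that span. With a further step of this class in hand, the class's rule gives its reaction energy at ωB97M-V/def2-TZVP as the one at M06-2X/def2-TZVP plus 1.8 kcal/mol, give or take 0.3 kcal/mol, as far as that span reaches from the median; that margin is on the change of level alone. On this step: 4.0 kcal/mol plus 1.8 kcal/mol gives 5.8 kcal/mol, against 5.3 kcal/mol at ωB97M-V/def2-TZVP; the difference, 0.5 kcal/mol, is outside the margin.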